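Student: What happens in this step, `c1cc(OC([CH:2]=[CH2:5])=O)ccc1[C@@H]1[C@@H](C(N1SC)=O)OC.C[CH:7]C>>O=C1[C@H]([C@H](N1SC)c1ccc(cc1)OC(=O)[CH:2][CH2:5][CH:7](C)C)OC`?

Tutor: Begin with the groups on the reacting atoms. C2 carries the carbonyl group of an ester, and the single-bonded oxygen of that ester is joined to a benzene ring. C2 is double-bonded to C5, and C5 bears two hydrogens and nothing else. C7 is the radical carbon of the isopropyl radical, with two methyl groups and one hydrogen on it. The benzene ring also carries a four-membered ring, which holds a methoxy group and a methyl group linked through sulfur; none of the atoms in that ring is labelled.

Now compare the two sides of the drawing. C5-C7 forms. C5-C2 becomes single, and in the product the radical centre sits on C2, right beside the carbonyl group. The step is an attack of a carbon radical at the methylene end of an alkene that bears a carbonyl group.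

Two questions are open. How far apart are C5 and C7 at the transition state? And how much has the alkene bond stretched in that same structure? The transition state has a C5-C7 separation of 2.37 Å in the transition state and C5-C2 at 1.35 Å in the transition state. For comparison, the alkene bond appears as C5-C2 at 1.32 Å at the reactant end of the path and C5-C2 at 1.48 Å at the product end of the path. The new bond appears as C5-C7 at 1.55 Å at the product end.

How high is the climb, then, and where does the step finish? For the energies, note that barriers start from the complex of both partners, as gas-phase electronic energy. The neural network potential OrbMol v2 gave both energies and geometries. The calculation shows a barrier of 2.9 kcal/mol. For the whole step, it has a -27.8 kcal/mol reaction energy from one end of the path to the other. The start is one located arrangement of the partners, in one conformer, which need not be the lowest. The potential approximates ωB97M-V/def2-TZVPD.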